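The forecaster had the drawn structures, the list of bonds that change, and the question. It had no geometry and no energy from any calculation. The starting material is `[H]/N=C\[C@@H](O)C(=O)O`, an acid with a hydroxyl group and an imine carbon on the neighbouring carbon. With labels on the reacting atoms the step is `[H]/N=[CH:4]\[C@@H:6](O)[C:8](=O)[OH:3]>>O=[C:8]=[CH:6]O.[H]/N=[CH:4]\[OH:3]`. The acid hydroxyl oxygen O3 leaves C8 and ends up on the imine carbon C4. In bond terms, C4-O3 forms, C6-C4 breaks and C8-O3 breaks. The two fragments are `O=[C:8]=[CH:6]O` and `[H]/N=[CH:4]\[OH:3]`. The reacting atoms O3, C8, C6 and C4 make a ring of four atoms at the transition state, and no hydrogen moves.

From this the forecaster reasoned toward a barrier. It reasoned that the products would lie well above the acid in energy. It also thought that the reverse addition through a ring of four atoms would suffer from poor orbital overlap and would carry a barrier of its own. The forecaster argued that the forward climb should be the sum of the two. It expected the hydroxyl group on C6 and the imine nitrogen to help only a little.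

On geometry, the forecaster assumed that such a climb should put the transition state close to the products. It pictured C6-C4 as largely gone and much stretched, and it expected C8-O3 to be stretched substantially as well. Its guess for the position of the transition state was late.

Now to the geometry that the calculation gives. At the start it has C6-C4 measuring 1.53 Å at the reactant end of the path and C8-O3 measuring 1.35 Å. The saddle point shows 1.71 Å for C4-O3 and 2.26 Å for C6-C4 and 1.60 Å for C8-O3 at the transition state. The vibration that carries the molecule over the top appears as a single imaginary frequency of 606i cm-1.

How far each bond has gone is a matter of bond orders. Here bond orders are Wiberg bond orders in the IAO basis and charges are IAO charges, at B3LYP-D3(BJ)/def2-SVP. By that count, C6-C4 has covered 71% of the way to its product bond order at the transition state. For the new bond to oxygen, C4-O3 has covered 48% of the way to its product bond order, and for the old one, C8-O3 has covered 43% of the way to its product bond order. As an average, the three forming and breaking bonds have made 54% of their change in bond order on average. The calculation also finds that along the path the bonds change in one stage.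

Then the energy. For what comes next, the level is ωB97M-V/def2-TZVP//B3LYP-D3(BJ)/def2-SVP in the gas phase and the energies are given in electronic energy, unless something else is named; a barrier is counted from the minimum at the reactant end of the path. The climb comes out as a barrier of 84.9 kcal/mol in electronic energy above the minimum at the reactant end of the path at ωB97M-V/def2-TZVP//B3LYP-D3(BJ)/def2-SVP in the gas phase. The fragments end at a reaction energy of 39.2 kcal/mol in electronic energy between the minima at the two ends of the path at ωB97M-V/def2-TZVP//B3LYP-D3(BJ)/def2-SVP in the gas phase.

That leaves the guesses, item by item. On the carbon-carbon distance: the blind forecast of 2.15 Å for C6-C4 at the transition state came out 0.11 Å too short, which counts as a hit. On the departing oxygen: the forecast of 1.85 Å for C8-O3 came out 0.25 Å too long. On where the saddle point sits along the path: the blind forecast that the transition state would be late does not hold: the transition state is central. On the height of the climb: the blind forecast of 70.0 kcal/mol for the barrier in electronic energy above the minimum at the reactant end of the path at ωB97M-V/def2-TZVP//B3LYP-D3(BJ)/def2-SVP in the gas phase came out 14.9 kcal/mol too low.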